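`CC/[N+:9]([O-:2])=[CH:8]/c1ccccc1.CO[C:5]#[CH:1]`

Study notes, for later me. Two bonds have to be made in this step: C8-C1 and O2-C5. Nothing is drawn as breaking outright, but C8-N9 drops to a single bond, and C1-C5 is drawn as a triple bond on the left and a double bond on the right. The reaction as drawn: `CC/[N+:9]([O-:2])=[CH:8]/c1ccccc1.CO[C:5]#[CH:1]>>CC[N:9]1[O:2][C:5](OC)=[CH:1][C@H:8]1c1ccccc1`. The step drawn here, read from left to right, is a 1,3-dipolar cycloaddition of a nitrone to an alkyne.

Reading the left side: N9 carries the ethyl group and the formal positive charge, O2 is bonded to N9 and carries the formal negative charge, and C8 holds one hydrogen and the phenyl ring. In the other partner, C5 carries the methoxy group and C1 is the terminal carbon with its hydrogen.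

Reading the right side: the ring holds five atoms, going round as N9, O2, C5, C1 and C8. The formal charges are gone. N9 keeps its ethyl group, C8 keeps its phenyl ring, C5 keeps its methoxy group, and C1 and C8 each still hold one hydrogen. O2 now has two ring neighbours, N9 and C5, and C8 has N9 and C1. C5 therefore carries two oxygens, O2 and the methoxy oxygen, and has the ring double bond to C1. C8 is a stereocentre on the right, drawn with one configuration. Every atom of both partners ends up in the one molecule, with no fragment lost.

Conventions for everything below: the level is B3LYP-D3(BJ)/def2-SVP in the gas phase, the energies are given in electronic energy and a barrier is counted from the complex of the two partners, unless something else is named. Likewise, by bond order is meant the Wiberg bond order in the IAO basis, by charge the IAO charge.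

Where do the atoms of C8-C1 and O2-C5 stand near the opening of the stretch, and what is the energy there? 4% of the way along the stretch of the path in which the bonds change, the electronic energy at B3LYP-D3(BJ)/def2-SVP in the gas phase lies 11.3 kcal/mol above the complex of the two partners; C8-C1 measures 2.59 Å (bond order 0.06), O2-C5 measures 2.50 Å (0.06).

How high is the climb from the complex? The calculation gives a barrier that comes to 20.1 kcal/mol in electronic energy above the complex of the two partners at B3LYP-D3(BJ)/def2-SVP in the gas phase. Right beside it stands a barrier that comes to 22.3 kcal/mol in electronic energy above the complex of the two partners at ωB97M-V/def2-TZVP//B3LYP-D3(BJ)/def2-SVP in the gas phase.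

Where on the path is the transition state? The transition state lies at 37% of the stretch of the path in which the bonds change.

Is that transition state early or late? At the transition state the two forming bonds stand, on average, at 31% of their change in bond order; under 40% counts as early and over 60% as late, so it is early; the per cent of the stretch measures something else, the place on the way.

Along the path the bonds change in one stage.

What do C8-C1 and O2-C5 look like at the other side of the stretch? 98% of the way along the stretch of the path in which the bonds change, the electronic energy at B3LYP-D3(BJ)/def2-SVP in the gas phase lies 31.1 kcal/mol below the complex of the two partners; C8-C1 measures 1.55 Å (bond order 0.96), O2-C5 measures 1.45 Å (0.95). From the point at 98% of that stretch the energy has 9.9 kcal/mol yet to fall to the minimum at the product end of the path. The calculation finds a reaction energy of -41.0 kcal/mol in electronic energy between the minima at the two ends of the path at B3LYP-D3(BJ)/def2-SVP in the gas phase.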